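`Fc1c(F)c(F)c([C:3]2([N+:5](=[O:8])[O-:4])CC[CH2:9]2)c(F)c1F>>[O:8]=[N:5][OH:4].Fc1c(F)c(F)c([C:3]2=[CH:9]CC2)c(F)c1F`

`C1CC([C:3]2([N+:5](=[O:8])[O-:4])CC[CH2:9]2)C1>>[O:8]=[N:5][OH:4].C1CC([C:3]2=[CH:9]CC2)C1`

Read from left to right, both reactions drawn here are of one class: each is a five-centre loss of nitrous acid from a nitroalkane.

Both the pentafluorophenyl member and the cyclobutyl member start from a four-membered carbon ring, and the reacting atoms are the same in each. C3 is a ring carbon that bears no hydrogen. It carries the nitro group through N5, whose two oxygens are O4 and O8. Its ring neighbour C9 is a methylene carbon holding H9. The two remaining ring atoms are methylene carbons, and no bond to them forms or breaks as drawn. In the same step, the H9-O4 bond forms, the H9-C9 bond breaks and the C3-N5 bond breaks, while C9-C3 rises to a double bond. The one group that is changed stands on C3, an atom that loses its bond to nitrogen and is itself one end of the new double bond. In the pentafluorophenyl member this group is a benzene ring with five fluorine atoms, bound to C3 through its sixth ring carbon. In the cyclobutyl member it is a second four-membered carbon ring, made of one carbon bound to C3 and three methylene carbons. Each reaction gives nitrous acid, with O8 doubly bonded to N5 and the former H9 on O4, and a cyclobutene whose double bond joins C3 and C9, with the changed group still on C3.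

The two barriers have the same kind of zero: the reactant at its lowest located minimum; no structure is optimised anew for the other kind of energy: geometries and harmonic frequencies are those of B3LYP-D3(BJ)/def2-SVP; the barriers are given at B3LYP-D3(BJ)/def2-SVP, in the gas phase, all of them; no lower barrier is named where the two lie within 1.0 kcal/mol; the free energies are for 298.15 K, each molecule taken as an ideal gas at 1 atm. In electronic energy, the pentafluorophenyl member has a barrier of 42.0 kcal/mol and the cyclobutyl member one of 46.9 kcal/mol: the two lie 4.9 kcal/mol apart, and the pentafluorophenyl member has the lower barrier. In free energy one finds a barrier of 36.6 kcal/mol for the pentafluorophenyl member and of 40.7 kcal/mol for the cyclobutyl member: the pentafluorophenyl member has the lower barrier, by 4.1 kcal/mol. The barriers move by -5.4 kcal/mol for the pentafluorophenyl member and by -6.2 kcal/mol for the cyclobutyl member between electronic energy and free energy; with its sign, as the cyclobutyl member's barrier less the pentafluorophenyl member's, the gap reads +4.9 kcal/mol and then +4.1 kcal/mol: a move of 0.8 kcal/mol. For the 88 pairs counted in this class, which 93 reactions make up, by size, the median move is 5.3 kcal/mol for a barrier and 0.5 kcal/mol for a gap, and eight gaps of ten move by 1.0 kcal/mol or less; 46 of the pairs have a gap that is called in electronic energy: in free energy the order is kept in 41 of these, turned round in none and too close to call in 5; this pair is one of those counted. When a further pair of the class is taken up, the gap in free energy is estimated as the gap in electronic energy, plus or minus 1.0 kcal/mol in eight cases of ten; a barrier by itself moves by 5.3 kcal/mol in the median, at least twice as far as a gap (0.5 kcal/mol); what is counted is what the change of the kind of energy does to a pair's gap, not the error of the harmonic treatment. With 0.8 kcal/mol, the move of this pair's gap lies within the allowance of 1.0 kcal/mol; the pair's order holds: the pentafluorophenyl member has the lower barrier in electronic energy and in free energy.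

How often such an estimate holds was counted on some computed cases of the class; for further cases it may hold less often.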